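`O=[N+]([O-])c1cccc([C:6]([S:3][CH2:9][CH:4]=[CH2:1])=[CH2:2])c1`

The bonds at stake are C2-C1 and S3-C9, in the reaction `O=[N+]([O-])c1cccc([C:6]([S:3][CH2:9][CH:4]=[CH2:1])=[CH2:2])c1>>O=[N+]([O-])c1cccc([C:6](=[S:3])[CH2:2][CH2:1][CH:4]=[CH2:9])c1`. C2-C1 forms and S3-C9 breaks. As drawn, from left to right, this step is a Claisen-type [3,3]-sigmatropic rearrangement of an allyl vinyl or allyl aryl ether, sulfide or amine. As drawn, C6-S3 rises to a double bond and C9-C4 rises to a double bond, while C2-C6 drops to a single bond and C4-C1 drops to a single bond. The calculation finds the reacting atoms in a ring of six atoms at the transition state, in the boat form.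

A sceptic asks what one barrier for this step can mean. Which kind of energy is meant? From which point is it counted? Does the answer move when either choice moves? Each question needs its own number, and the setting has to be fixed before any of them.

The setting, unless another is named: electronic energy, ωB97M-V/def2-TZVP//B3LYP-D3(BJ)/def2-SVP, the gas phase, with a barrier measured from the reactant at its lowest located minimum. In that setting the saddle point stands at a barrier of 31.7 kcal/mol in electronic energy above the reactant at its lowest located minimum at ωB97M-V/def2-TZVP//B3LYP-D3(BJ)/def2-SVP in the gas phase.

What happens once the vibrations are counted? Zero-point energy enters with a barrier of 31.4 kcal/mol in electronic energy with zero-point energy above the reactant at its lowest located minimum at ωB97M-V/def2-TZVP//B3LYP-D3(BJ)/def2-SVP in the gas phase. What does the heat content bring? Enthalpy comes next, with a barrier of 30.9 kcal/mol in enthalpy above the reactant at its lowest located minimum at ωB97M-V/def2-TZVP//B3LYP-D3(BJ)/def2-SVP in the gas phase. And the free energy? The harmonic treatment comes out as a barrier of 32.3 kcal/mol in free energy (harmonic, 1 atm) above the reactant at its lowest located minimum at ωB97M-V/def2-TZVP//B3LYP-D3(BJ)/def2-SVP in the gas phase.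

What of the soft vibrations? The treatment of low modes after Grimme places the entropy of each vibration between that of a harmonic oscillator and that of a free rotor, the softer vibration lying closer to the rotor, while zero-point energy and enthalpy stay harmonic. With it the calculation arrives at a barrier of 32.0 kcal/mol in free energy (low modes after Grimme, 1 atm) above the reactant at its lowest located minimum at ωB97M-V/def2-TZVP//B3LYP-D3(BJ)/def2-SVP in the gas phase.

Does the standard state matter? The harmonic treatment at the other standard state stands at a barrier of 32.3 kcal/mol in free energy (harmonic, 1 M) above the reactant at its lowest located minimum at ωB97M-V/def2-TZVP//B3LYP-D3(BJ)/def2-SVP in the gas phase. The treatment after Grimme at that standard state stands at a barrier of 32.0 kcal/mol in free energy (low modes after Grimme, 1 M) above the reactant at its lowest located minimum at ωB97M-V/def2-TZVP//B3LYP-D3(BJ)/def2-SVP in the gas phase.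

From where is the count made? All these values start at the reactant at its lowest located minimum. The reactant end of the path is a starting point of its own, and from there the calculation has a barrier of 29.7 kcal/mol in electronic energy above the minimum at the reactant end of the path at ωB97M-V/def2-TZVP//B3LYP-D3(BJ)/def2-SVP in the gas phase.

Where does the step lead? This step has a reaction energy that comes to -3.2 kcal/mol in electronic energy between the minima at the two ends of the path at ωB97M-V/def2-TZVP//B3LYP-D3(BJ)/def2-SVP in the gas phase. Beside it stands a reaction energy that comes to -5.8 kcal/mol in electronic energy between the minima at the two ends of the path at B3LYP-D3(BJ)/def2-SVP in the gas phase.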